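`C[CH:3]=[O:7].C[C:6](C)([O:9]O)[CH3:5]`

Take the ring of six reacting atoms at the saddle point: C3, O7, H5, C5, C6 and O9. Every bond that changes lies in it. Where do these atoms come from? You start with two molecules, the aldehyde `C[CH:3]=[O:7]` and the peroxide `C[C:6](C)([CH3:5])[O:9]O`. The aldehyde brings C3 and O7, and the peroxide brings the other four atoms.

What has to change? Two bonds form, O9-C3 and H5-O7. Two bonds break, C5-H5 and C6-O9. C3-O7 drops to a single bond, and C6-C5 rises to a double bond. So O9 changes partner, from C6 to C3, and H5 changes partner, from C5 to O7. You end with `[CH2:5]=[C:6](C)C`, which holds C5 and C6, and `C[CH:3]([OH:7])[O:9]O`, which holds C3, O7, H5 and O9. What stays untouched? The methyl group on C3, the two methyl groups on C6 and the hydroxyl end of the peroxide group all stand outside the changing bonds.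

Now, where do the structures come from? The saddle point and the minima on both sides were optimised at B3LYP-D3(BJ)/def2-SVP in the gas phase. Every other level you meet today is a single point on those geometries. So what is open? How high is the barrier at each level, what does the reaction energy come to, and how far does each single point lie from the geometry's own level?

What follows is electronic energy at B3LYP-D3(BJ)/def2-SVP in the gas phase wherever nothing else is named, with each barrier counted from the separated molecules. The calculation assigns this step a barrier of 37.4 kcal/mol in electronic energy above the separated molecules at B3LYP-D3(BJ)/def2-SVP in the gas phase. Keep the geometries and turn to the single points. Next comes a barrier of 43.5 kcal/mol in electronic energy above the separated molecules at B3LYP/def2-SVP//B3LYP-D3(BJ)/def2-SVP in the gas phase. Then you have a barrier of 47.7 kcal/mol in electronic energy above the separated molecules at M06-2X/def2-TZVP//B3LYP-D3(BJ)/def2-SVP in the gas phase. The remaining single point yields a barrier of 45.7 kcal/mol in electronic energy above the separated molecules at ωB97M-V/def2-TZVP//B3LYP-D3(BJ)/def2-SVP in the gas phase.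

And the two sides of the equation? At the geometry's own level, the step carries a reaction energy of 7.0 kcal/mol in electronic energy between the separate, relaxed molecules of the two sides at B3LYP-D3(BJ)/def2-SVP in the gas phase. Next stands a reaction energy of 6.0 kcal/mol in electronic energy between the separate, relaxed molecules of the two sides at B3LYP/def2-SVP//B3LYP-D3(BJ)/def2-SVP in the gas phase. Then you find a reaction energy of 4.0 kcal/mol in electronic energy between the separate, relaxed molecules of the two sides at M06-2X/def2-TZVP//B3LYP-D3(BJ)/def2-SVP in the gas phase. The remaining single point has a reaction energy of 5.9 kcal/mol in electronic energy between the separate, relaxed molecules of the two sides at ωB97M-V/def2-TZVP//B3LYP-D3(BJ)/def2-SVP in the gas phase.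

What separates the barriers, level by level? Take the single points in the same order as you did a moment ago. Set against B3LYP-D3(BJ)/def2-SVP, B3LYP/def2-SVP//B3LYP-D3(BJ)/def2-SVP raises the barrier, counted from the separated molecules, by 6.1 kcal/mol, both in electronic energy in the gas phase. Turning to the next one, set against B3LYP-D3(BJ)/def2-SVP, M06-2X/def2-TZVP//B3LYP-D3(BJ)/def2-SVP raises the barrier, counted from the separated molecules, by 10.3 kcal/mol, both in electronic energy in the gas phase. And for the remaining one, set against B3LYP-D3(BJ)/def2-SVP, ωB97M-V/def2-TZVP//B3LYP-D3(BJ)/def2-SVP raises the barrier, counted from the separated molecules, by 8.3 kcal/mol, both in electronic energy in the gas phase.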